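`O=[C:1]=[CH:4]F.CC[CH:2]=[O:9]>>CC[C@@H:2]1[C@@H:4](F)[C:1](=O)[O:9]1` and `O=[C:1]=[CH:4]Br.CC[CH:2]=[O:9]>>CC[C@@H:2]1[C@@H:4](Br)[C:1](=O)[O:9]1`

As drawn, from left to right, either reaction is a [2+2] cycloaddition of a ketene with a carbonyl compound to a beta-lactone.

Same in both reactions: one partner is propanal, with C2 as its carbonyl carbon, O9 as its carbonyl oxygen and an ethyl group on C2. The other partner is a ketene, with C1 as its central carbon, which keeps its own oxygen, and C4 as its end carbon. Two bonds form, C4-C2 and C1-O9. C4-C1 drops to a single bond, and C2-O9 drops to a single bond. The one group changed is the halogen on C4: fluorine in the fluoro member, bromine in the bromo member. It sits directly on a reacting atom, C4, which gains the new bond to C2 and keeps its hydrogen. Each product is a four-membered lactone ring. The ring runs O9, C1, C4, C2, with the carbonyl oxygen on C1, the halogen on C4 and the ethyl group on C2.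

The geometries come from B3LYP-D3(BJ)/def2-SVP for both levels; every barrier below is an electronic energy in the gas phase; gaps of 1.0 kcal/mol or less are left uncalled; a barrier means, for both members, the height above the separated molecules.

For the fluoro member the barrier at B3LYP-D3(BJ)/def2-SVP is 8.3 kcal/mol, for the bromo member it is 14.5 kcal/mol: the fluoro member has the lower barrier, by 6.2 kcal/mol.

The barriers at ωB97M-V/def2-TZVP are 11.8 kcal/mol for the fluoro member and 18.3 kcal/mol for the bromo member; between the two lies a gap of 6.5 kcal/mol, the fluoro member being the lower.

From B3LYP-D3(BJ)/def2-SVP to ωB97M-V/def2-TZVP the fluoro member's barrier moves by +3.5 kcal/mol and the bromo member's by +3.8 kcal/mol; taken as the bromo member's barrier less the fluoro member's, the gap is +6.2 kcal/mol at B3LYP-D3(BJ)/def2-SVP and +6.5 kcal/mol at ωB97M-V/def2-TZVP, a move of 0.3 kcal/mol.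

For the 461 pairs counted in this class, which 357 reactions make up, the sizes of the moves have these medians: 4.7 kcal/mol for a barrier, 0.7 kcal/mol for a gap; for eight of ten gaps the move is 1.5 kcal/mol or less; where the gap is called at B3LYP-D3(BJ)/def2-SVP, in 338 pairs, the order holds at ωB97M-V/def2-TZVP in 306, turns in 4 and is too close to call in 28; this pair is one of those counted.

Turning to a further pair of the class, the gap at B3LYP-D3(BJ)/def2-SVP stands for the gap at ωB97M-V/def2-TZVP, give or take 1.5 kcal/mol in eight cases of ten; against a gap's 0.7 kcal/mol, a barrier's own median move is 4.7 kcal/mol: twice as much or more; none of these numbers says how accurate either level is.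

Here the gap moves by 0.3 kcal/mol, which is within the allowance of 1.5 kcal/mol; the order of the two holds, with the fluoro member the lower at B3LYP-D3(BJ)/def2-SVP as at ωB97M-V/def2-TZVP.

How often such an estimate holds was counted on some computed cases of the class; for further cases it may hold less often.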